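`O=[N+]([O-])c1cccc([C:1]#[N+:2][O-:8])c1.C[C:5]#[CH:6]`

The atoms that react carry different groups on the left side: C1, the carbon of the nitrile oxide function, bears a benzene ring, C5 of the alkyne bears a methyl group, and C6 bears a hydrogen. The benzene ring also holds a nitro group, meta to the ring carbon joined to C1. The labelled reaction is `O=[N+]([O-])c1cccc([C:1]#[N+:2][O-:8])c1.C[C:5]#[CH:6]>>C[c:5]1[c:1](-c2cccc([N+](=O)[O-])c2)[n:2][o:8][cH:6]1`. As drawn, from left to right, this step is a 1,3-dipolar cycloaddition of a nitrile oxide to an alkyne. The nitrile oxide `O=[N+]([O-])c1cccc([C:1]#[N+:2][O-:8])c1` contains a chain of three atoms, in which C1 is triply bonded to N2 and N2 is singly bonded to O8. Its drawing places a formal plus charge on N2 and a formal minus charge on O8. The alkyne `[CH:6]#[C:5]C` is propyne, with the triple bond C5-C6 between the methyl-bearing carbon and the terminal carbon. The right side is one molecule, the isoxazole `C[c:5]1[cH:6][o:8][n:2][c:1]1-c1cccc([N+](=O)[O-])c1`, whose five-membered ring runs O8, N2, C1, C5, C6 and closes on O8. Two bonds form: C1-C5 joins the nitrile oxide carbon to the methyl-bearing alkyne carbon, and O8-C6 joins the oxygen to the terminal alkyne carbon. No atom leaves, and no connection between labelled atoms is lost. With the ring bonds written as alternating, C1-N2 and C5-C6, each triple on the left, are each double on the right. N2 and O8 carry no formal charge in the product. The methyl group and the nitrophenyl ring stand on neighbouring ring carbons, C5 and C1, and the hydrogen stands on C6, next to O8. All energies are electronic energies in the gas phase; by reaction energy is meant the difference between the separate, relaxed molecules of the two sides; both levels are run on one set of geometries, from B3LYP-D3(BJ)/def2-SVP. From M06-2X/def2-TZVP to ωB97M-V/def2-TZVP this step's reaction energy goes from -78.6 kcal/mol to -83.2 kcal/mol: a shift of -4.6 kcal/mol. Among the 231 steps counted for this class, the shift has its median at -4.8 kcal/mol; -5.4 kcal/mol to -3.9 kcal/mol holds eight of ten; this step, one of those counted, lies inside that span. As to a further step of the class, the estimate of the reaction energy at ωB97M-V/def2-TZVP is the value at M06-2X/def2-TZVP less 4.8 kcal/mol, allowing 0.9 kcal/mol (how far the span above reaches from its median); it is the shift's spread that the margin measures: how near either level comes to the true value is another matter. On this step: -78.6 kcal/mol less 4.8 kcal/mol gives -83.4 kcal/mol; the value computed at ωB97M-V/def2-TZVP is -83.2 kcal/mol, 0.2 kcal/mol away, inside the margin.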